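What can be read off the drawing before any number is asked for? The reactant is `C/[CH:9]=[C:1](/C)N[N:6](C)[CH:2]=O`. C9 is the outer carbon of a double bond and carries a methyl group and a hydrogen. C1, its partner in that double bond, carries a methyl group and a nitrogen that bears a hydrogen. That nitrogen is joined to N6, which holds a methyl group of its own and the formyl carbon C2. The product is `C[C@H:9]([CH:2]=O)[C@@:1]1(C)N[N:6]1C`. In it the formyl group sits on C9, and C1, N6 and the nitrogen between them make a ring of three atoms. Three bonds are redrawn: C2-C9 forms, N6-C1 forms, N6-C2 breaks. At the transition state the reacting atoms C1, C9, C2 and N6 form a ring of four atoms.

What would one expect from these structures alone? The forecaster reasoned that the carbon-carbon bond would be made at the outset, giving a tetrahedral carbon at C2. It reasoned that only then could N6 let go of C2, and that the freed nitrogen would afterwards close onto C1. The forecaster pictured a path that would run in two stages through one transition state. The forecaster argued that the closing of the small ring should place the transition state toward the product side. The forecaster thought that giving up the amide bond, building the small ring and moving the formyl group without help should make the barrier tall.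

To follow the path, two conventions have to be known. On the bonds, bond orders are Wiberg bond orders in the IAO basis and charges are IAO charges. On the energies, what follows is electronic energy at B3LYP-D3(BJ)/def2-SVP in the gas phase wherever nothing else is named, with each barrier counted from the minimum at the reactant end of the path.

Where do the atoms stand near the reactant end, and what has been paid there? In the calculation, at 25% of the stretch of the path in which the bonds change the electronic energy at B3LYP-D3(BJ)/def2-SVP in the gas phase is 51.9 kcal/mol above the minimum at the reactant end of the path, with C2-C9 at 2.39 Å (bond order 0.10), N6-C1 at 2.04 Å (0.08), N6-C2 at 1.46 Å (0.92).

The next thing a sceptic wants is the place of the top. The answer is that the transition state lies at 46% of the stretch of the path in which the bonds change. How do the two bonds at the formyl carbon compare there? C2-C9 is further along than N6-C2 at the transition state. As to the position of the saddle point, the blind forecast that the transition state would be late does not hold: judged by how far the bond changes have come, the transition state is central.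

How high is that top? The path's own level yields a 68.8 kcal/mol barrier in electronic energy above the minimum at the reactant end of the path at B3LYP-D3(BJ)/def2-SVP in the gas phase. Single points on the same geometries give a 65.7 kcal/mol barrier in electronic energy above the minimum at the reactant end of the path at ωB97M-V/def2-TZVP//B3LYP-D3(BJ)/def2-SVP in the gas phase. On the height, then: the blind forecast of 40.0 kcal/mol for the barrier in electronic energy above the minimum at the reactant end of the path at B3LYP-D3(BJ)/def2-SVP in the gas phase lies 28.8 kcal/mol under the calculated value.

What remains to be looked at is the product end, with the three-membered ring and the old bond between N6 and the formyl carbon. The computed path shows that at 99% of the stretch of the path in which the bonds change the electronic energy at B3LYP-D3(BJ)/def2-SVP in the gas phase is 38.7 kcal/mol above the minimum at the reactant end of the path, with C2-C9 at 1.55 Å (bond order 0.93), N6-C1 at 1.45 Å (0.93), N6-C2 at 2.17 Å (0.16).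

Do the bond changes come in separate bouts? The blind forecast that the path would run in two stages does not hold: along the path the bonds change in one stage. Where does each of the two bonds at N6 reach its midpoint? According to the computed bond orders, N6-C1 is half changed at 48% of the stretch of the path in which the bonds change, and N6-C2 is half changed at 58% of that stretch. Turning to the sequence at N6, the blind forecast that N6-C2 would change before N6-C1 along the path has the numbers leaning against it: they put N6-C1 ahead, though not by enough on every measure for a firm call.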